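Notes to self on `C[C:4](=O)[NH:8][NH:3]C>>[H]/[N:8]=[N:3]/C.C[CH:4]=O`. Reading the reactant `C[C:4](=O)[NH:8][NH:3]C` as drawn: C4 is a carbonyl carbon that carries a methyl group and an oxygen and is bonded to N8. N8 has one hydrogen of its own and is bonded to N3. N3 carries a methyl group and H3. The products are `[H]/[N:8]=[N:3]/C` and `C[CH:4]=O`. Set side by side, the drawings say what has to change. N8-C4 breaks, N3-H3 breaks, and C4-H3 forms. N8-N3 rises to a double bond. The reacting atoms N3, H3, C4 and N8 form a ring of four atoms at the saddle point.

What would one guess from the structures alone? The forecaster reasoned that a hydrogen handed over inside so small a ring should cost a great deal of energy. It reasoned that C4 could not take up H3 while it kept its full bond to N8. The forecaster thought that the carbonyl oxygen and the methyl group would steady an acyl-like C4 fragment, and that N8 could carry the electron density left to it with help from the lone pair on N3. The forecaster therefore expected N8-C4 to be strongly stretched at the saddle point. It expected N3-H3 to be stretched too, with H3 closer to nitrogen than to carbon. In bond-order terms the forecaster concluded that N8-C4 would be further along than N3-H3.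

The RGD1 data set gives the saddle point and the energies: electronic energies at B3LYP-D3/TZVP in the gas phase, each side as the set optimised it, each molecule on its own. Ours, on the set's geometries, are the bond orders (Wiberg, IAO basis) and the IAO charges, at B3LYP-D3(BJ)/def2-SVP. The set assigned the saddle point to this reaction with a trained classifier, and it reports no path followed from it at a DFT level.

How long are the three bonds of the ring in the optimised saddle point? It shows 1.41 Å for C4-H3 and 1.22 Å for N3-H3 and 2.03 Å for N8-C4 at the transition state. For the amide bond, the forecast of 2.10 Å for N8-C4 is 0.07 Å longer than the calculated value and counts as a hit. The forecast of 1.25 Å for N3-H3 is 0.03 Å longer than the calculated value and counts as a hit.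

How far has each bond come? In bond orders, the bond order of N3-H3 at the transition state, 0.52, is larger than that of N8-C4, 0.43. As shares of the change: N8-C4 stands at 64% of its change in bond order at the transition state, and N3-H3 stands at 43% of its change in bond order. Comparing these two bonds, the blind forecast that N8-C4 would be further along than N3-H3 at the transition state holds: N8-C4 is further along than N3-H3 at the transition state. The forming bond comes next: C4-H3 stands at 36% of its change in bond order at the transition state, and N8-C4 is further along than C4-H3 at the transition state. The nitrogen-nitrogen bond has a bond order of 1.22 for N8-N3 at the transition state. Over the ring, the three forming and breaking bonds have made 48% of their change in bond order on average, and the transition state is central.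

How high is the climb? The calculation finds a barrier above the reactant that comes to 90.6 kcal/mol. On that height, the blind forecast of 79.0 kcal/mol for the barrier lies 11.6 kcal/mol under the calculated value. The comparison of the two sides comes out as a reaction energy that comes to 34.9 kcal/mol. For the way back there is a 55.7 kcal/mol reverse barrier above the separate products.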